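In the reaction as drawn, `C[N+:4](C)([O-:1])[C@@:9]1(C2OCCO2)CC[CH2:2]1>>C[N:4](C)[OH:1].C1COC([C:9]2=[CH:2]CC2)O1`, the ring carbon C9 carries both an amine oxide group and a cyclic acetal group, and the ring methylene carbon C2 stands next to it. The step drawn here, read from left to right, is a Cope elimination.

The reactant, `C[N+:4](C)([O-:1])[C:9]1(C2OCCO2)CC[CH2:2]1`, is a substituted cyclobutane, a single molecule that holds all the reacting atoms. Its acetal group is a five-membered ring with two oxygen atoms. The nitrogen N4 carries two methyl groups as well as O1 and is bonded to C9. N4 bears a formal positive charge and O1 a formal negative charge. C9 has no hydrogen, whereas C2 has two, one of them H2.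

The product side holds two neutral molecules. One is dimethylhydroxylamine, `C[N:4](C)[OH:1]`, which contains N4 and O1. The other is the cyclobutene `[CH:2]1=[C:9](C2OCCO2)CC1`, whose acetal group is attached to the alkene carbon C9. The H2-O1 bond is new on the product side, and it gives the hydroxylamine its hydroxyl group. The H2-C2 bond is gone, as is C9-N4, the link between the two product molecules. C2-C9 rises to a double bond inside the ring, and C2 retains one hydrogen.

Geometries, harmonic frequencies and energies are all computed at B3LYP-D3(BJ)/def2-SVP in the gas phase; a reaction energy here is the product side's energy less the reactant side's, taken between the separate, relaxed molecules of the two sides; in this class one molecule becomes two. This step's reaction energy is 14.2 kcal/mol in electronic energy and 10.3 kcal/mol with zero-point energy: a correction of -3.9 kcal/mol. The correction is a change in zero-point energy, the energy that every vibration keeps even at absolute zero: one molecule ends as two, so some vibrations have turned into free motion, and the product side holds less zero-point energy. Whatever the class, over 8,144 computed steps in which one molecule becomes two, the largest with 24 non-hydrogen atoms, the correction has a median of -3.8 kcal/mol, and four in five lie between -5.0 kcal/mol and -2.4 kcal/mol; for any such step of a class not counted here: take 3.8 kcal/mol off its electronic reaction energy; margin 1.4 kcal/mol. In this class by itself 66 steps are counted: a median correction of -4.0 kcal/mol, with four in five from -4.3 kcal/mol to -3.6 kcal/mol; the step told here stands inside that range. With the class known, take 4.0 kcal/mol off a further step's electronic reaction energy to get the one with zero-point energy, with a margin of 0.4 kcal/mol, that range's farthest reach from its median; the margins told here describe the correction's spread, not the reaction energy's accuracy. For this step the count of molecules alone leads to 10.4 kcal/mol, the calculation to 10.3 kcal/mol: a gap of 0.1 kcal/mol, inside the count's margin of 1.4 kcal/mol. By the class's rule the estimate is 14.2 kcal/mol less 4.0 kcal/mol, or 10.2 kcal/mol: a gap of 0.1 kcal/mol to the computed 10.3 kcal/mol, inside that rule's margin of 0.4 kcal/mol; on this step neither rule is the closer.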